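Which bonds are made and broken in `C[C@H:5]1[CH:6]=[C:9](C(=O)C(F)(F)F)[CH2:4][C:3](=O)[O:7]1>>C/[CH:5]=[CH:6]/[C:9](C(=O)C(F)(F)F)=[CH2:4].O=[C:3]=[O:7]`, and what stands on each side of the step?

The step drawn here, read from left to right, is a retro-hetero-Diels-Alder loss of carbon dioxide from a 3,6-dihydro-2-pyranone to a diene.

C4-C3 and C5-O7 are the two bonds that break, and both belong to the ring of the reactant. No pair of atoms that stands apart in the reactant is joined on the product side; the new double bonds lie between atoms that are already bonded. C4-C9 rises to a double bond, C6-C5 rises to a double bond, and O7-C3 rises to a double bond. C9-C6 drops to a single bond.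

The reactant `C[C@H:5]1[CH:6]=[C:9](C(=O)C(F)(F)F)[CH2:4][C:3](=O)[O:7]1` is a cyclic ester whose six-membered ring holds one oxygen atom and one carbon-carbon double bond. The product side holds two molecules, the open-chain diene `[CH2:4]=[C:9](/[CH:6]=[CH:5]/C)C(=O)C(F)(F)F` and carbon dioxide `O=[C:3]=[O:7]`. The four carbons of the diene run C5, C6, C9, C4. C5 bears a methyl group and one hydrogen; it is a stereocentre in the reactant, and on the product side it is a carbon of the double bond to C6, drawn trans. C9 carries the trifluoroacetyl group. C4 is a ring methylene in the reactant and the methylene end of the diene. C3 carries the carbonyl oxygen, which becomes the second oxygen of carbon dioxide beside O7.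

In this class one molecule becomes two; for both reaction energies the reactant side's energy is taken off the product side's: a difference between the separate, relaxed molecules of the two sides; energies, geometries and harmonic frequencies alike come from B3LYP-D3(BJ)/def2-SVP, gas phase; 298.15 K, every species an ideal gas at 1 atm.

For this step the calculation gives a reaction energy of 7.2 kcal/mol in electronic energy and of -7.2 kcal/mol in free energy: its correction is -14.4 kcal/mol.

One molecule ends as two, so vibration has turned into free motion: the entropy term alone comes to -11.9 kcal/mol; beside the entropy term stands -2.5 kcal/mol of zero-point energy and thermal enthalpy.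

Whatever the class, over 8,144 computed steps in which one molecule becomes two, the largest with 24 non-hydrogen atoms, the middle one of the corrections is -15.1 kcal/mol; four in five stay between -17.1 kcal/mol and -13.3 kcal/mol; a step of an unknown class can go by this: take 15.1 kcal/mol off its electronic reaction energy, give or take 2.0 kcal/mol. That margin comes from the steps counted, most of which lose a small molecule, and does not hold for every class: many steps that split a molecule take off about 18 kcal/mol.

For the 492 steps counted in this class alone the correction has a median of -14.5 kcal/mol and spans -15.2 kcal/mol to -13.7 kcal/mol in four cases of five; this step lies inside that range.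

Knowing the class sharpens the estimate: take 14.5 kcal/mol off the electronic reaction energy of a further step to reach the one in free energy, margin 0.8 kcal/mol, that range's farthest reach from its median; both margins are on the correction between the two kinds of energy, neither on the level's own error.

For this step the coarser estimate is -7.9 kcal/mol, the computed value -7.2 kcal/mol: 0.7 kcal/mol away, inside the coarser rule's margin of 2.0 kcal/mol.

With the class known, 7.2 kcal/mol less 14.5 kcal/mol comes to -7.3 kcal/mol, which leaves 0.1 kcal/mol to the computed -7.2 kcal/mol, inside the class's margin of 0.8 kcal/mol; the nearer estimate is the class's.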